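`C[C:6](=[CH:5][CH-:10][N+:1](c1ccccc1)=[CH2:7])[CH3:2]`

The bonds to be made and broken are H2-C7 and H2-C2, in the reaction `C[C:6](=[CH:5][CH-:10][N+:1](c1ccccc1)=[CH2:7])[CH3:2]>>C[C:6](/[CH:5]=[CH:10]\[N:1](c1ccccc1)[CH3:7])=[CH2:2]`. As drawn, from left to right, this step is a [1,6] shift of hydrogen from a methyl group, cis to the dipole on the far carbon of the vinyl group, to the methylene end of a vinyl azomethine ylide, giving an N-methyl-1-aminodiene.

What is the molecule on the left? It is an overall neutral ylide. N1 carries a formal positive charge and its neighbour C10 a formal negative charge. N1 is double-bonded to the methylene carbon C7 and bears a phenyl group. C10 carries one hydrogen and is singly bonded to C5, and C5 is double-bonded to C6. C6 bears two methyl groups, and C2, with H2 among its three hydrogens, is the carbon of one of them.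

Where does H2 end up? It passes from C2 to C7. H2-C7 is the new bond on the product side, and H2-C2 is gone from it. C7 is now a methyl carbon on N1, and C2 is a terminal methylene carbon.

What happens to the bonds between these two ends? C2-C6 rises to a double bond, C6-C5 drops to a single bond, C5-C10 rises to a double bond, and N1-C7 drops to a single bond.

What is the molecule on the right? It is a diene with no formal charge. N1 bears the phenyl group, C7 and C10. The double bonds C2-C6 and C5-C10 flank the single bond C6-C5, and across C5-C10 the atoms C6 and N1 are drawn cis.

Each reaction energy is taken between the reactant and the product, each at its lowest located minimum; electronic energies in the gas phase are used throughout; the two levels differ in how the energy is computed, not in the structures: the geometries are those of B3LYP-D3(BJ)/def2-SVP. This step's reaction energy is -22.5 kcal/mol at B3LYP-D3(BJ)/def2-SVP and -27.1 kcal/mol at ωB97M-V/def2-TZVP; the shift is -4.6 kcal/mol. Within the class, over 127 counted steps, the shift has its median at -4.5 kcal/mol; -5.7 kcal/mol to -3.3 kcal/mol holds eight of ten; this step, one of those counted, lies inside that span. With a further step of this class in hand, the estimate of the reaction energy at ωB97M-V/def2-TZVP is the value at B3LYP-D3(BJ)/def2-SVP less 4.5 kcal/mol, usually to within 1.2 kcal/mol, as far as that span reaches from the median; that margin is on the change of level alone. For this step the rule yields -22.5 kcal/mol less 4.5 kcal/mol, that is -27.0 kcal/mol, against -27.1 kcal/mol at ωB97M-V/def2-TZVP, a gap of 0.1 kcal/mol, inside the margin; without the median shift the two values lie 4.6 kcal/mol apart.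

How often such an estimate holds was counted on some computed cases of the class; for further cases it may hold less often.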